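State which bonds change in the reaction `Fc1ccc([N:2]=[N+:1]=[N-:9])cc1.C[C:7]#[C:5]Br>>C[c:7]1[n:2](-c2ccc(F)cc2)[n:1][n:9][c:5]1Br` and how high the barrier of this step stands.

The bonds to be made are N2-C7 and N9-C5, and these two are the only new bonds. No bond breaks outright: N1-N9 and C7-C5 remain in place, each with its computed bond order going down.

To see where the new bonds go, read the partners atom by atom. The azide `[N-:9]=[N+:1]=[N:2]c1ccc(F)cc1` is a chain of three nitrogens. N2 carries the fluorophenyl ring, N1 is the central atom with a formal positive charge, and N9 is the terminal atom with a formal negative charge. The fluorine stands para to N2 on the aryl ring. The alkyne `C[C:7]#[C:5]Br` has two carbons joined by a triple bond: C7 carries the methyl group and C5 carries the bromine.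

Three nitrogens of the azide and two carbons of the alkyne make up the five-membered triazole ring of the product `C[c:7]1[c:5](Br)[n:9][n:1][n:2]1-c1ccc(F)cc1`. The ring runs N2, N1, N9, C5, C7 and back to N2. The pairing as drawn puts the aryl-bearing N2 on the methyl-bearing C7 and the terminal N9 on the bromine-bearing C5. Methyl and bromine end up on neighbouring ring carbons, and the aryl group stands on the nitrogen next to the methyl carbon. C7-C5 is drawn as a triple bond in the alkyne and as a ring bond in the product. N1-N9 is drawn as a double bond in the azide and as a ring bond in the product. The product as drawn carries no formal charge. The carbon-bromine bond at C5 and the carbon-fluorine bond of the aryl ring stand unchanged on both sides of the arrow. N2-C7 and N9-C5 both form in the same step.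

Energies are electronic, at B3LYP-D3(BJ)/def2-SVP; the barrier is counted from the complex of the two partners; each number in a solvent rests on single points at the gas-phase geometries and is set against the gas phase; 0.5 kcal/mol or less counts as about the same. The saddle point of this step is where N2-C7 and N9-C5 are in the making. The calculation finds a barrier of 22.6 kcal/mol in the gas phase for this step. In acetonitrile the conductor-like model leaves the barrier unchanged to the tenth of a kcal/mol and SMD lowers it by 1.0 kcal/mol: the first counts as about the same as in the gas phase. In toluene the conductor-like model leaves the barrier unchanged to the tenth of a kcal/mol and SMD lowers it by 1.1 kcal/mol: the first counts as about the same as in the gas phase. Acetonitrile and toluene leave the barrier about where the other does, 0.0 kcal/mol apart, both in the conductor-like model. By charge is meant the IAO charge. The labelled atoms are the azide nitrogens N2, N1 and N9 and the alkyne carbons C7 and C5, where N2-C7 and N9-C5 form and N1-N9 and C7-C5 go down in bond order. The labelled atoms bear 0.26 e less charge, whatever its sign, at the transition state than at the reactant end of the path. Of every 100 steps computed alike whose labelled atoms bear over 0.10 e less charge, signs aside, at the transition state, acetonitrile in the conductor-like model lowers the barrier in 31, leaves it about the same in 36 and raises it in 33: this step is one of the 36 with about the same barrier; in SMD acetonitrile lowers this step's barrier.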